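How high is the barrier for this step on rhodium? Begin with the drawing. `[Rh+2:5]<-1<-2<-3<-4(<-[n:2]5c(cccc5-c5scc[cH:1]5)/C=C5/C(NC(N5)=O)=O)(<-[c-]5(C)[c]4(C)[c]3(C)[c]2([c]51C)C)[O:6]C(=[O:3])C(C)(C)C>>[Rh+2:5]<-1<-2<-3<-45(<-[n:2]6c(cccc6-c6[c:1]5ccs6)/C=C5\NC(NC5=O)=O)(<-[O:6]=C(C(C)(C)C)[OH:3])<-[c]5(C)[c]4(C)[c]1(C)[c]2(C)[c-]53C` What happens here is a metalation of an aromatic carbon by rhodium, with the proton passed to a bound carboxylate. By the drawing, Rh5-C1 and H1-O3 form, and C1-H1 breaks. The ligands of Rh5 at the start include pentamethylcyclopentadienyl and pivalate, and the pyridine nitrogen N2 sits on the metal as well. The pivalate holds on through O6, while O3 stays off the metal as its carbonyl oxygen. The pyridine ring carries a thiophene on one flank, with H1 on its carbon C1, and a hydantoin ring joined through an alkene on the other flank. Though it is not drawn, at the start C1 is in contact with Rh5. The complex is a cation with one charge, treated without a counterion. Energies and structures were taken from OrbMol v2, which is a neural network potential.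

A forecaster had a note on the starting form, the drawing and the kind of step, and no number. It took the metal for a trivalent rhodium held by the electron-rich ring and by N2, with O3 free to swing toward H1. It reasoned that the contact between C1 and the metal had already paid much of the cost of reaching it, leaving mainly the proton transfer to pay for. The electrophilic metal, it thought, acidified H1, and the alkyl group made the pivalate a fairly strong internal base, which together pointed to a low barrier, with some strain from forming the new metal ring and from the methyl groups. It pictured the saddle point with hydrogen shared about centrally between C1 and O3, and with the bond from C1 to the metal almost finished. For the end it saw a strong metal-aryl bond and neutral pivalic acid held through its carbonyl oxygen, a weaker donor than the carboxylate, and it foresaw only a slight release of energy.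

Now the calculation. OrbMol v2 imitates ωB97M-V/def2-TZVPD; a small network trained at this level on similar steps corrected its electronic energies. Zero-point energy is not part of the electronic energies, and a hydrogen moves in this step. Barriers count from the starting minimum, as gas-phase electronic energy. On that scale the step has a barrier of 9.3 kcal/mol. The barrier is that of one initial conformer. The barrier counts from the form with one free carboxylate arm, not from the chelate. The guess of 12.0 kcal/mol for the barrier proved 2.7 kcal/mol too high. The end lies 5.8 kcal/mol below the start, which leaves a barrier of 15.1 kcal/mol for the way back. The guess for end minus start, -3.0 kcal/mol, turned out 2.8 kcal/mol too high.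

The geometry comes next, with each forecast set beside its reading. Rh5-C1 moves from 2.62 Å at the start to 2.22 Å in the transition structure and to 2.03 Å at the end. For Rh5-C1 at the saddle the guess came to 2.18 Å, 0.04 Å too short. At the start C1-H1 is 1.08 Å, at the transition state 1.33 Å. On C1-H1 at the saddle the forecaster gave 1.36 Å, which is 0.03 Å too long. The proton then settles on the pivalate, which becomes pivalic acid sitting on Rh5 through O6. H1-O3 runs from 1.31 Å at the transition state to 0.98 Å at the end. At the saddle point the angle C1-H1-O3 comes to 168°, and the angle O6-Rh5-C1 measures 99° at the saddle point. Rh5-O6 comes to 2.09 Å at the transition state, against 2.05 Å at the start and 2.16 Å at the end. The new ring at the end runs through Rh5, N2, two linking carbons and C1. At the saddle point the angle N2-Rh5-C1 is 77°, at the end 78°.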